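What can the drawing vouch for before any calculation is consulted? The step as drawn is `Fc1c(F)c(F)c(C[C:1]#[CH:4])c(F)c1F.Cl[B:7](Cl)[Cl:8]>>Fc1c(F)c(F)c(C/[C:1](=[CH:4]/[Cl:8])[B:7](Cl)Cl)c(F)c1F`. C1 is the inner alkyne carbon, and it carries a methylene group that ties it to a benzene ring bearing five fluorine atoms. C4 is the terminal carbon, and it keeps its hydrogen throughout. B7 carries three chlorine atoms, and one of them is Cl8. Comparing the two sides, C1-B7 forms, C4-Cl8 forms and B7-Cl8 breaks. C1-C4 is a triple bond on the left and a double bond on the right.

The step drawn here, read from left to right, is a haloboration of an alkyne, boron and the halogen adding to one side over four centres.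

A sceptic now has three things to ask. How high is the barrier of this step? From which starting point is that height counted? How much does the number move when the level of theory changes, with the structures held as they are?

A number means little until its convention is fixed. Here, what follows is electronic energy at ωB97M-V/def2-TZVP on geometries from B3LYP-D3(BJ)/def2-SVP in the gas phase, with each barrier counted from the separated molecules, wherever nothing else is named. For the saddle point of this step, the calculation finds a barrier that comes to 17.8 kcal/mol above the separated molecules, in electronic energy at ωB97M-V/def2-TZVP//B3LYP-D3(BJ)/def2-SVP in the gas phase.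

Is that starting point the only one to examine? The two partners also form a complex, and this minimum stands at the reactant end of the path. The same saddle point, taken from there, carries a barrier that comes to 23.8 kcal/mol above the complex of the two partners, in electronic energy at ωB97M-V/def2-TZVP//B3LYP-D3(BJ)/def2-SVP in the gas phase.

How far apart do the two zeros lie at the level of the geometries? Counted from the complex of the two partners the barrier in electronic energy at B3LYP-D3(BJ)/def2-SVP in the gas phase is 8.8 kcal/mol higher than counted from the separated molecules. Keep basis-set superposition in mind: with a double-zeta basis, partners that sit close use each other's basis functions, so the complex and the saddle point both come out a few kcal/mol too low relative to the separated molecules.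

The next thing to test is the level. What does each one give for the same saddle point? On the geometries optimised at B3LYP-D3(BJ)/def2-SVP, the saddle point's and those of the minima on both sides, the barrier in electronic energy above the separated molecules in the gas phase comes to 12.5 kcal/mol at B3LYP-D3(BJ)/def2-SVP, 17.8 kcal/mol at B3LYP-D3(BJ)/def2-TZVP, 9.9 kcal/mol at PBE0-D3(BJ)/def2-SVP, 14.7 kcal/mol at PBE0-D3(BJ)/def2-TZVP and 17.8 kcal/mol at ωB97M-V/def2-TZVP.

What, then, is each shift against the level that produced the structures? Take them one at a time. In electronic energy in the gas phase, the change from B3LYP-D3(BJ)/def2-SVP to B3LYP-D3(BJ)/def2-TZVP//B3LYP-D3(BJ)/def2-SVP raises the barrier, counted from the separated molecules, by 5.3 kcal/mol. Next, in electronic energy in the gas phase, the change from B3LYP-D3(BJ)/def2-SVP to PBE0-D3(BJ)/def2-SVP//B3LYP-D3(BJ)/def2-SVP lowers the barrier, counted from the separated molecules, by 2.6 kcal/mol. And in electronic energy in the gas phase, the change from B3LYP-D3(BJ)/def2-SVP to PBE0-D3(BJ)/def2-TZVP//B3LYP-D3(BJ)/def2-SVP raises the barrier, counted from the separated molecules, by 2.2 kcal/mol.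

One question remains: where does the step lead?

The step ends with a reaction energy that comes to -11.6 kcal/mol between the minima at the two ends of the path, in electronic energy at ωB97M-V/def2-TZVP//B3LYP-D3(BJ)/def2-SVP in the gas phase.

The same path also has a reaction energy that comes to -13.0 kcal/mol between the minima at the two ends of the path, in electronic energy at B3LYP-D3(BJ)/def2-SVP in the gas phase.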